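The job in `FC(F)[C:7](/[CH:8]=[CH:9]/CCC[CH:2]=[CH2:4])=[CH2:3]>>FC(F)[C:7]1=[CH:8][C@H:9]2CCC[C@@H:2]2[CH2:4][CH2:3]1` is to make two new bonds, C9-C2 and C3-C4. The double bonds have to be reshuffled as well: C7-C3, C9-C8 and C2-C4 each drop to a single bond, and C8-C7 rises to a double bond. Reading the left side, C3, C7, C8 and C9 make up the diene, with the difluoromethyl group on C7. The C2-C4 alkene sits at the end of the chain, and three methylene groups tie C2 back to C9. The step drawn here, read from left to right, is an intramolecular Diels-Alder reaction. The right side, `FC(F)[C:7]1=[CH:8][C@H:9]2CCC[C@@H:2]2[CH2:4][CH2:3]1`, is a five-membered ring fused to a six-membered ring, and the difluoromethyl group stays on C7.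

The saddle point and the minima on both sides were optimised at B3LYP-D3(BJ)/def2-SVP in the gas phase, and the ring fusion at that saddle point is trans. Every other level here is a single point on those geometries. For a synthetic chemist, the open questions are plain ones. What does it cost to reach this saddle point? What does the whole step release? How far do those answers differ from one level to another?

For what comes next, unless something else is named, barriers are counted from the reactant at its lowest located minimum and given in electronic energy, in the gas phase, at B3LYP-D3(BJ)/def2-SVP. The geometry's own level gives a barrier of 21.7 kcal/mol above the reactant at its lowest located minimum, in electronic energy at B3LYP-D3(BJ)/def2-SVP in the gas phase. For the whole step, the calculation has a -35.4 kcal/mol reaction energy between the reactant and the product, each at its lowest located minimum, in electronic energy at B3LYP-D3(BJ)/def2-SVP in the gas phase.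

What comes out with the same basis set under another functional? This single point gives a barrier of 25.1 kcal/mol above the reactant at its lowest located minimum, in electronic energy at ωB97X-D/def2-SVP//B3LYP-D3(BJ)/def2-SVP in the gas phase. The whole step now comes to a -43.8 kcal/mol reaction energy between the reactant and the product, each at its lowest located minimum, in electronic energy at ωB97X-D/def2-SVP//B3LYP-D3(BJ)/def2-SVP in the gas phase. With B3LYP-D3(BJ)/def2-SVP as the reference, ωB97X-D/def2-SVP//B3LYP-D3(BJ)/def2-SVP gives a barrier, counted from the reactant at its lowest located minimum, that is 3.4 kcal/mol higher, in electronic energy in the gas phase.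

And at the level that differs from the geometry's own in both functional and basis set? The computed climb comes out as a barrier of 26.1 kcal/mol above the reactant at its lowest located minimum, in electronic energy at M06-2X/def2-TZVP//B3LYP-D3(BJ)/def2-SVP in the gas phase. For the whole step, this single point has a -35.3 kcal/mol reaction energy between the reactant and the product, each at its lowest located minimum, in electronic energy at M06-2X/def2-TZVP//B3LYP-D3(BJ)/def2-SVP in the gas phase. With B3LYP-D3(BJ)/def2-SVP as the reference, M06-2X/def2-TZVP//B3LYP-D3(BJ)/def2-SVP gives a barrier, counted from the reactant at its lowest located minimum, that is 4.4 kcal/mol higher, in electronic energy in the gas phase.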